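Look first at what hangs on the reacting carbons. In the acetyl member, `COC(=O)[C@:5]12[C@](C)(C(C)=O)C[C@H:2]([CH:1]=[N:3]1)[N:9]=[N:4]2`, and in the ethyl member, `CC[C@]1(C)C[C@@H:2]2[CH:1]=[N:3][C@@:5]1(C(=O)OC)[N:4]=[N:9]2`, C5 carries the ester group, C2 carries a hydrogen, and a nitrogen bridge N4-N9 spans the two. Beside C5 stands a quaternary carbon with a methyl group and the one group that differs: acetyl in one member, ethyl in the other. That carbon makes and breaks no bond itself, so the change sits next to a reacting atom.

The step for the acetyl member is `COC(=O)[C@:5]12[C@](C)(C(C)=O)C[C@H:2]([CH:1]=[N:3]1)[N:9]=[N:4]2>>COC(=O)[C:5]1=[N:3][CH:1]=[CH:2]C[C@@]1(C)C(C)=O.[N:9]#[N:4]`. C5-N4 and N9-C2 break and a nitrogen molecule leaves. C5-N3 rises to a double bond, C2-C1 rises to a double bond, N4-N9 rises to a triple bond, and C1-N3 drops to a single bond. What remains is a six-membered ring. The ethyl member does the same.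

From the structures one would expect the change to work on C5 through the framework. The forecaster reasoned that a group pulling electron density out of the framework would make C5 less willing to release the nitrogen and to build its new double bond. An acetyl group should do that through its polar carbonyl, while an ethyl group should act as a mild donor. The acetyl oxygen might also make a stabilising contact with the nearby nitrogen in the reactant, and that contact would be partly lost as the nitrogen departs. The forecaster expected the ethyl member to have the lower barrier, and it thought the one bond between the group and C5 would damp the gap.

Unless something else is named, an energy here is an electronic energy at ωB97M-V/def2-TZVP on geometries from B3LYP-D3(BJ)/def2-SVP in the gas phase, and a barrier is counted from the reactant at its lowest located minimum. On the ordering of the two members, the blind forecast that the ethyl member would have the lower barrier holds: the barrier in electronic energy above the reactant at its lowest located minimum at ωB97M-V/def2-TZVP//B3LYP-D3(BJ)/def2-SVP in the gas phase for the acetyl member, 10.4 kcal/mol, is higher than that for the ethyl member, 8.8 kcal/mol. The blind forecast of 1.5 kcal/mol for the gap by which the ethyl member would lie below the other, both barriers taken in electronic energy above the reactant at its lowest located minimum at ωB97M-V/def2-TZVP//B3LYP-D3(BJ)/def2-SVP in the gas phase, came out 0.1 kcal/mol too small, which counts as a hit. From acetyl to ethyl, the barrier in electronic energy above the reactant at its lowest located minimum at ωB97M-V/def2-TZVP//B3LYP-D3(BJ)/def2-SVP in the gas phase of the ethyl member lies 1.6 kcal/mol below that of the acetyl member.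

Now the saddle points. By bond order is meant the Wiberg bond order in the IAO basis, by charge the IAO charge, at B3LYP-D3(BJ)/def2-SVP. Turning to the two structures, the transition state is early in both members. The breaking bond beside the changed group is C5-N4, and N9-C2 breaks at the other end of the bridge. For the ethyl member, C5-N4 and N9-C2 are about equally far along at the transition state of the ethyl member. Taking how evenly the two bonds change, the synchronicity at the transition state of the ethyl member, 0.93, is larger than that at the transition state of the acetyl member, 0.86. The two members are about the same in the mean share of their change in bond order that the two breaking bonds have made, the charge on C5, the charge on N4, the charge on N9 and the charge on C2, all at the transition state.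

At the end of the step, the reaction energy in electronic energy between the separate, relaxed molecules of the two sides at ωB97M-V/def2-TZVP//B3LYP-D3(BJ)/def2-SVP in the gas phase for the acetyl member, -37.3 kcal/mol, and that for the ethyl member, -36.4 kcal/mol, are about the same.

There is a second pair of barriers to read. The acetyl member has a barrier for the acetyl member of 6.4 kcal/mol in electronic energy above the reactant at its lowest located minimum at B3LYP-D3(BJ)/def2-SVP in the gas phase. The ethyl member has a barrier for the ethyl member of 5.4 kcal/mol in electronic energy above the reactant at its lowest located minimum at B3LYP-D3(BJ)/def2-SVP in the gas phase.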